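`[Rh+2:2]<-1<-2<-3<-4([O:1]C(C(C)(C)C)=[O:5])(<-[c]5(C)[c-]1(C)[c]2([c]4([c]35C)C)C)<-[n:4]1c2c(CCC)nn(C)c2c([nH]c1-c1[cH:3]cnn1C)=O`

On both sides of the step Rh2 keeps its ring of methyl-bearing carbons, N4 and O1, and the propyl group, the fused pyrazole and the methyl on the pendant pyrazole stay in place. The step runs `[Rh+2:2]<-1<-2<-3<-4([O:1]C(C(C)(C)C)=[O:5])(<-[c]5(C)[c-]1(C)[c]2([c]4([c]35C)C)C)<-[n:4]1c2c(CCC)nn(C)c2c([nH]c1-c1[cH:3]cnn1C)=O>>[Rh+2:2]<-1<-2<-3<-4<-5(<-[O:1]=C([OH:5])C(C)(C)C)(<-[c]6([c-]4([c]3([c]1([c]62C)C)C)C)C)[c:3]1c(-c2[n:4]5c3c(CCC)nn(C)c3c([nH]2)=O)n(nc1)C`. What happens here is a metalation of an aromatic carbon by rhodium, with the proton passed to a bound carboxylate. In the drawing Rh2-C3 and H3-O5 form while C3-H3 breaks. Energies and coordinates were obtained with a neural network potential, OrbMol v2. In the starting complex Rh2 carries pentamethylcyclopentadienyl and pivalate, and N4 of the pyrimidinone occupies a further site on the metal. The start is the form with one arm of the carboxylate free, and the cost of getting there from the chelate is not counted. The whole is a singly charged cation, treated without a counterion.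

A blind forecast, made from the structures, the kind of step and a remark on the starting form, with no number to hand, took the metal for a crowded cationic two-legged piano stool whose free carbonyl O5 was primed as an internal base, with no chelate needing to open. The forecaster judged the cationic metal electrophilic enough to engage the pyrazole C3-H3 bond, and reasoned that a fairly electron-rich carbon and a moderately acidic hydrogen favoured an early-to-middle concerted saddle point. Closing the ring of metal, N4, the amidine carbon and two pyrazole carbons required the two heterocycles to become nearly coplanar, which the forecaster held to be costly, with the propyl-bearing fused ring beside N4, the methyl on the pyrazole nitrogen pressing on the lactam side and the metal's methyl groups crowding everything. It therefore placed the barrier somewhat above that of an unhindered substrate. The product gained a strong metal-carbon bond and a chelate, the forecaster reasoned, but pivalate became a weaker neutral acid donor through O1, its hydroxyl able to compensate only partly through a hydrogen-bond contact, and with the added strain the step was judged modestly uphill. At the transition state it pictured Rh2-C3 somewhat longer than in the product, C3-H3 substantially stretched, and the proton roughly midway in transfer.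

OrbMol v2 aims to copy ωB97M-V/def2-TZVPD, and a small network trained at that level on like steps corrected its electronic energies. The electronic energies include no zero-point energy, while a hydrogen moves in this step. Gas-phase electronic energy is meant, measured from the starting form. The path crosses a saddle point 10.4 kcal/mol above the start. The barrier belongs to one starting conformer. On the barrier the forecaster gave 19.0 kcal/mol, which is 8.6 kcal/mol too high. The second minimum sits 4.9 kcal/mol below the first, which leaves 15.3 kcal/mol for the reverse step. On end minus start the forecaster said 6.0 kcal/mol, which is 10.9 kcal/mol too high.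

The new ring contains Rh2, N4, the amidine carbon and two pyrazole carbons, C3 among them. Rh2-C3 goes from 2.71 Å through 2.22 Å at the saddle point to 2.03 Å. On Rh2-C3 at the saddle point the forecaster gave 2.24 Å, which is 0.02 Å too long. C3-H3 passes from 1.08 Å in the first minimum to 1.31 Å at the saddle. For C3-H3 at the saddle point the forecast came to 1.36 Å, 0.05 Å too long. H3-O5 is 1.30 Å at the saddle point and 0.98 Å in the second minimum. The angle C3-H3-O5 measures 172° at the transition state. In the end form O1 sits on the metal as the carbonyl oxygen of pivalic acid, and O5 carries the former H3. Rh2-O1 moves from 2.05 Å through 2.10 Å in the transition structure to 2.17 Å. The angle N4-Rh2-C3 is 77° in the transition state and 78° in the second minimum. At the transition state the angle O1-Rh2-C3 comes to 97°.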